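`N#[C:9][NH:6][CH2:2][NH2:5]`

The bonds here change in a ring of four reacting atoms at the saddle point, C2, N5, C9 and N6, and the reaction as drawn is `N#[C:9][NH:6][CH2:2][NH2:5]>>[NH:6]=[CH2:2].N#[C:9][NH2:5]`. This step is classed by the bonds that change in it: a carbon-nitrogen bond forms, two carbon-nitrogen bonds break and a carbon-nitrogen single bond becomes a double bond; the other members are steps that start from one molecule, taken from a public data set and computed anew, that share this pattern. In the steps of one class the same bonds change and the same ones share an atom; the members have at most 10 non-hydrogen atoms.

Start from the reactant, `N#[C:9][NH:6][CH2:2][NH2:5]`, a single open chain of five heavy atoms. At one end stands the cyano group: C9, triple-bonded to a nitrogen that carries no label. C9 is joined to N6, which bears one hydrogen. N6 is joined to C2, a methylene carbon with two hydrogens. C2 carries N5, an amino nitrogen with two hydrogens, at the other end of the chain. Read along the chain, the reacting atoms run N5, C2, N6, C9, so N5 and C9 are the two ends of that stretch and share no bond in the reactant. Every species is drawn neutral, with no formal charge. Two bonds break: N6-C9 and C2-N5. One bond forms: N5-C9. C2-N6 rises to a double bond. The product side is two molecules. In `[CH2:2]=[NH:6]`, methanimine, the new C2-N6 double bond joins a methylene end to a nitrogen bearing one hydrogen. In `N#[C:9][NH2:5]`, cyanamide, the new N5-C9 bond puts an amino group on the cyano carbon.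

In this class one molecule passes through the saddle point; level, geometries and harmonic frequencies: B3LYP-D3(BJ)/def2-SVP; an ideal gas, 298.15 K, 1 atm; barriers count from the minimum at the reactant end of the path. From electronic to Gibbs free energy a barrier adds three changes: zero-point energy, thermal enthalpy, and entropy times minus the temperature. This step's barrier: 72.6 kcal/mol in electronic energy, 70.7 kcal/mol in free energy; the correction is -1.9 kcal/mol. Counted over 156 of the class's steps, the correction has a median of -1.9 kcal/mol; the middle four fifths reach from -3.6 kcal/mol to -0.6 kcal/mol; the step told here lies inside that range. To estimate a further step of this class, take 1.9 kcal/mol off its electronic barrier and expect to be within 1.7 kcal/mol, as for at least four in five counted steps. Checked on this step itself: 70.7 kcal/mol from the rule, 70.7 kcal/mol from the calculation, a distance of 0.0 kcal/mol, inside the margin.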